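I start with what is drawn. The reactant is `C=CCOc1cccc(C(N)=O)c1`, with labels `NC(=O)[c:6]1[cH:3]cc[c:7]([O:8][CH2:10][CH:2]=[CH2:1])[cH:5]1`. An allyl chain hangs on the ether oxygen O8, which sits on ring carbon C7. Next to C7 is C5, which carries a hydrogen. On the other side of C5 is C6, which carries the carboxamide group. The product is `NC(=O)[C:6]1=[CH:3]C=C[C:7](=[O:8])[C@H:5]1[CH2:1][CH:2]=[CH2:10]`. I read off the changes. C5-C1 forms. O8-C10 breaks. C7-O8 rises to a double bond. C10-C2 rises to a double bond. C2-C1 drops to a single bond. The saddle point has a ring of six labelled atoms, and its shape is a boat.

What would one expect from this alone? The forecaster reasoned that the benzene ring's stabilisation is given up in the dienone, so that the product should lie above the ether. It thought the conjugation of the amide and of the new carbonyl with the ring diene would help without making up the cost. For the climb, the forecaster argued that a boat should cost extra over a chair. It reasoned that the allyl group would come near the carboxamide beside C5.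

Now I need energies, and a convention comes with them: unless something else is named, an energy here is an electronic energy at ωB97M-V/def2-TZVP on geometries from B3LYP-D3(BJ)/def2-SVP in the gas phase, and a barrier is counted from the reactant at its lowest located minimum. On the two ends of the step: the blind forecast of 9.0 kcal/mol for the reaction energy in electronic energy between the separate, relaxed molecules of the two sides at ωB97M-V/def2-TZVP//B3LYP-D3(BJ)/def2-SVP in the gas phase came out 0.3 kcal/mol too low, which counts as a hit. For the saddle point the calculation gives a barrier in electronic energy above the reactant at its lowest located minimum at ωB97M-V/def2-TZVP//B3LYP-D3(BJ)/def2-SVP in the gas phase that comes to 42.8 kcal/mol. The blind forecast of 39.0 kcal/mol for the barrier in electronic energy above the reactant at its lowest located minimum at ωB97M-V/def2-TZVP//B3LYP-D3(BJ)/def2-SVP in the gas phase came out 3.8 kcal/mol too low.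

That is one way to quote this saddle point. I go on through the kinds of energy. With the vibrations' ground level counted in, going from electronic energy to electronic energy with zero-point energy at B3LYP-D3(BJ)/def2-SVP in the gas phase lowers the barrier, counted from the reactant at its lowest located minimum, by 1.7 kcal/mol. The enthalpy of activation is the heat content of the saddle point minus that of the reactant, thermal terms included. Here going from electronic energy to enthalpy at B3LYP-D3(BJ)/def2-SVP in the gas phase lowers the barrier, counted from the reactant at its lowest located minimum, by 2.0 kcal/mol. Then the free energy: going from electronic energy to free energy (harmonic, 1 atm) at B3LYP-D3(BJ)/def2-SVP in the gas phase moves the barrier, counted from the reactant at its lowest located minimum, by 0.7 kcal/mol, which counts as about the same. With the other treatment of the low modes I find a barrier in free energy (low modes after Grimme, 1 atm) above the reactant at its lowest located minimum at ωB97M-V/def2-TZVP//B3LYP-D3(BJ)/def2-SVP in the gas phase that comes to 41.6 kcal/mol. Last comes the standard state, where the harmonic treatment yields a barrier in free energy (harmonic, 1 M) above the reactant at its lowest located minimum at ωB97M-V/def2-TZVP//B3LYP-D3(BJ)/def2-SVP in the gas phase that comes to 42.1 kcal/mol.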